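`C[C:3](=[O:6])[N:1](c1ccccc1Cl)[SiH3:4]`

I start with what is drawn. N1 carries three groups: a silyl group through Si4, a chlorophenyl ring with its chlorine next to the ring carbon bonded to N1, and the carbonyl carbon C3. C3 bears a methyl group and a double bond to O6. Si4 stands on N1, and O6 stands on C3, the neighbour of N1.

Here is the step: `C[C:3](=[O:6])[N:1](c1ccccc1Cl)[SiH3:4]>>C/[C:3]([O:6][SiH3:4])=[N:1]\c1ccccc1Cl`

The step drawn here, read from left to right, is a 1,3-shift of a silyl group from nitrogen to oxygen.

I read off the bonds at silicon. Si4-O6 forms and Si4-N1 breaks. In the drawing, N1-C3 rises to a double bond and C3-O6 drops to a single bond. I fix one convention before I go on: the bond orders are of Wiberg's kind, in the IAO basis and the charges are IAO charges.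

Now the expectations from the structures. The forecaster pictured silicon bridging N1 and O6 at the saddle. It reasoned that silicon would tolerate an expanded coordination sphere. The forecaster expected the oxygen lone pair to engage silicon early. It expected Si4-O6 to change before Si4-N1. The forecaster thought the chlorophenyl group would weaken the hold of N1 on silicon. It reasoned that the two ends of the path would lie close in energy. The transition state should then sit near the middle. The forecaster judged a silicon-centred shift to be much cheaper than a carbon analogue. It guessed the barrier from that comparison. The forecaster expected one rearrangement through a single saddle with no intermediate. That should give a path in one stage.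

Now I want energies. What follows is electronic energy at B3LYP-D3(BJ)/def2-SVP in the gas phase wherever nothing else is named, with each barrier counted from the minimum at the reactant end of the path.

Then I look at Si4-O6 and Si4-N1. 26% into the stretch of the path in which the bonds change, the electronic energy at B3LYP-D3(BJ)/def2-SVP in the gas phase stands at 8.1 kcal/mol above the minimum at the reactant end of the path; Si4-O6 is 2.13 Å long (bond order 0.24), Si4-N1 is 1.90 Å long (0.66).

Where does the transition state lie? The transition state comes at 46% of the stretch of the path in which the bonds change.

The blind forecast that the transition state would be central holds: the two forming and breaking bonds have made 52% of their change in bond order at the transition state, on average: by that measure (under 40% early, over 60% late) it is central; where it lies on the way, in per cent of the stretch, is another measure.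

How high is the saddle? The climb comes out as an 11.1 kcal/mol barrier in electronic energy above the minimum at the reactant end of the path at ωB97M-V/def2-TZVP//B3LYP-D3(BJ)/def2-SVP in the gas phase. Beside it stands a 13.5 kcal/mol barrier in electronic energy above the minimum at the reactant end of the path at B3LYP-D3(BJ)/def2-SVP in the gas phase.

The blind forecast of 23.0 kcal/mol for the barrier in electronic energy above the minimum at the reactant end of the path at B3LYP-D3(BJ)/def2-SVP in the gas phase came out 9.5 kcal/mol too high.

Do Si4-O6 and Si4-N1 change together or one after the other? The blind forecast that Si4-O6 would change before Si4-N1 along the path stays open: the calculation does not settle it.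

As to the overall course, the forecast that the path would run in one stage holds: the path runs in one stage.

I check Si4-O6 and Si4-N1 once more, on the far side of the saddle. 98% into the stretch of the path in which the bonds change, the electronic energy at B3LYP-D3(BJ)/def2-SVP in the gas phase stands at 5.1 kcal/mol above the minimum at the reactant end of the path; Si4-O6 is 1.74 Å long (bond order 0.69), Si4-N1 is 2.55 Å long (0.12).

The calculation gives a 3.3 kcal/mol reaction energy in electronic energy between the minima at the two ends of the path at B3LYP-D3(BJ)/def2-SVP in the gas phase.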